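The bonds to be made stand in the labels of `CO[c:2]1[cH:7][cH:4]o[cH:8]1.Fc1c(F)c(F)c(C[CH:5]=[O:6])c(F)c1F>>CO[C:2]1=[CH:7][C@H:4]2O[C@@H:8]1[O:6][C@H:5]2Cc1c(F)c(F)c(F)c(F)c1F`: they are C4-C5 and C8-O6. As drawn, nothing has to break outright. C5-O6 drops to a single bond, and inside the ring C4-C7 and C2-C8 drop to single bonds, while C7-C2 rises to a double bond.

What do the two molecules bring to this? On the left stands a ring of five atoms: C2, C7, C4, C8 and one oxygen. C2 carries the methoxy group, and C4 and C8 are the two carbons bonded to the ring oxygen. The partner is an aldehyde: C5 carries O6 and a methylene group, and that methylene group leads on to a pentafluorophenyl ring. C4 takes up C5, and C8 takes up O6. In the product, C4 and C8 are linked by three bridges: the ring oxygen, the C7-C2 unit and the C5-O6 unit. C2 keeps its methoxy group.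

As drawn, from left to right, this step is a hetero-Diels-Alder reaction of a diene with a heterodienophile.

What does the saddle point look like? There the reacting atoms form a ring of six atoms, and the transition state is endo. This saddle point and the minima on both sides were optimised at B3LYP-D3(BJ)/def2-SVP, and every other level met below is a single point on those geometries.

How high is the barrier, then, and how far does the number differ from level to level? One convention serves for what comes: here the level is B3LYP-D3(BJ)/def2-SVP in the gas phase, energies are told in electronic energy and a barrier is measured from the separated molecules, save where something else is named.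

Take the levels one basis set after another, then one functional after another. The opening change concerns the basis set alone.

Going from B3LYP-D3(BJ)/def2-SVP to B3LYP-D3(BJ)/6-31G(d)//B3LYP-D3(BJ)/def2-SVP, in electronic energy in the gas phase, lowers the barrier, counted from the separated molecules, by 1.4 kcal/mol.

A second basis set comes next.

Going from B3LYP-D3(BJ)/def2-SVP to B3LYP-D3(BJ)/def2-TZVP//B3LYP-D3(BJ)/def2-SVP, in electronic energy in the gas phase, raises the barrier, counted from the separated molecules, by 6.0 kcal/mol.

Now functional and basis set both differ from those of the geometry.

Going from B3LYP-D3(BJ)/def2-SVP to M06-2X/def2-TZVP//B3LYP-D3(BJ)/def2-SVP, in electronic energy in the gas phase, raises the barrier, counted from the separated molecules, by 5.5 kcal/mol.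

One further functional remains, on that same basis set.

Going from B3LYP-D3(BJ)/def2-SVP to PBE0-D3(BJ)/def2-TZVP//B3LYP-D3(BJ)/def2-SVP, in electronic energy in the gas phase, raises the barrier, counted from the separated molecules, by 1.8 kcal/mol.

With the shifts told, what do the barriers themselves come to, in the same order of levels?

On the geometries optimised at B3LYP-D3(BJ)/def2-SVP, the saddle point's and those of the minima on both sides, the barrier in electronic energy above the separated molecules in the gas phase comes to 18.6 kcal/mol at B3LYP-D3(BJ)/def2-SVP, 17.2 kcal/mol at B3LYP-D3(BJ)/6-31G(d), 24.6 kcal/mol at B3LYP-D3(BJ)/def2-TZVP, 24.1 kcal/mol at M06-2X/def2-TZVP and 20.4 kcal/mol at PBE0-D3(BJ)/def2-TZVP.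

Now the reaction energies, taken in the same order. Where do the two sides of the step stand relative to each other, once the product and the reactants have each relaxed? The series opens with a reaction energy of -1.3 kcal/mol between the separate, relaxed molecules of the two sides, in electronic energy at B3LYP-D3(BJ)/def2-SVP in the gas phase. Next in the series stands a reaction energy of -4.4 kcal/mol between the separate, relaxed molecules of the two sides, in electronic energy at B3LYP-D3(BJ)/6-31G(d)//B3LYP-D3(BJ)/def2-SVP in the gas phase. The second basis set brings a reaction energy of 3.1 kcal/mol between the separate, relaxed molecules of the two sides, in electronic energy at B3LYP-D3(BJ)/def2-TZVP//B3LYP-D3(BJ)/def2-SVP in the gas phase. Then comes a reaction energy of -3.6 kcal/mol between the separate, relaxed molecules of the two sides, in electronic energy at M06-2X/def2-TZVP//B3LYP-D3(BJ)/def2-SVP in the gas phase. The series closes with a reaction energy of -6.4 kcal/mol between the separate, relaxed molecules of the two sides, in electronic energy at PBE0-D3(BJ)/def2-TZVP//B3LYP-D3(BJ)/def2-SVP in the gas phase.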